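`C[C@@H:5]1[CH:7]=[C:9](Cl)[CH2:1][C:6]1=[O:3]`

Look at what sits on the reacting atoms before you think about any energy. You have a five-membered ring with a ketone: C6 carries O3 and is bonded to C1 and C5. C5 bears a methyl group, C9 bears a chlorine, C1 is a methylene carbon between C9 and C6, and C7 is joined to C9 by the ring double bond. Here is the step as drawn: `C[C@@H:5]1[CH:7]=[C:9](Cl)[CH2:1][C:6]1=[O:3]>>C/[CH:5]=[CH:7]\[C:9](Cl)=[CH2:1].[C-:6]#[O+:3]`. What changes? C5-C6 breaks and C1-C6 breaks, and C6 leaves with O3. C5-C7 rises to a double bond, C9-C1 rises to a double bond, C6-O3 rises to a triple bond, and C7-C9 drops to a single bond. The methyl group stays on C5 and the chlorine stays on C9. The step drawn here, read from left to right, is a cheletropic loss of carbon monoxide from a cyclic ketone to a diene.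

How high should the climb be? The forecaster reasoned that this step would be slow; it thought that two broken carbon-carbon bonds would be repaid only in part at the transition state. The forecaster expected the methyl group on C5 to weaken C5-C6 and the chlorine on C9 to ease the shift of the double bond. It concluded that the barrier would sit below that of an unsubstituted ring. And the overall balance? The forecaster expected the step to cost energy overall, with the broken bonds only roughly repaid by the conjugation of the diene and the triple bond of carbon monoxide.

Now for the calculation. Throughout what comes next, energies are given in electronic energy at ωB97M-V/def2-TZVP//B3LYP-D3(BJ)/def2-SVP in the gas phase, unless something else is named, and a barrier is counted from the reactant at its lowest located minimum. For the climb itself, the calculation finds a 59.2 kcal/mol barrier in electronic energy above the reactant at its lowest located minimum at ωB97M-V/def2-TZVP//B3LYP-D3(BJ)/def2-SVP in the gas phase. The blind forecast of 47.0 kcal/mol for the barrier in electronic energy above the reactant at its lowest located minimum at ωB97M-V/def2-TZVP//B3LYP-D3(BJ)/def2-SVP in the gas phase was 12.2 kcal/mol too low.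

You can quote that same saddle point in other ways. What about zero-point energy? Here you meet a 56.5 kcal/mol barrier in electronic energy with zero-point energy above the reactant at its lowest located minimum at ωB97M-V/def2-TZVP//B3LYP-D3(BJ)/def2-SVP in the gas phase. And enthalpy? The next entry is a 56.9 kcal/mol barrier in enthalpy above the reactant at its lowest located minimum at ωB97M-V/def2-TZVP//B3LYP-D3(BJ)/def2-SVP in the gas phase. One step on, you reach a 56.0 kcal/mol barrier in free energy (harmonic, 1 atm) above the reactant at its lowest located minimum at ωB97M-V/def2-TZVP//B3LYP-D3(BJ)/def2-SVP in the gas phase. The free energy of activation is the difference in free energy between the saddle point and the reactant, and it is the quantity that enters the rate of the step. What about the low modes? For these you get a 56.0 kcal/mol barrier in free energy (low modes after Grimme, 1 atm) above the reactant at its lowest located minimum at ωB97M-V/def2-TZVP//B3LYP-D3(BJ)/def2-SVP in the gas phase. And the standard state? The final entry in this row is a 56.0 kcal/mol barrier in free energy (low modes after Grimme, 1 M) above the reactant at its lowest located minimum at ωB97M-V/def2-TZVP//B3LYP-D3(BJ)/def2-SVP in the gas phase.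

Where does the step lead? Along the path itself, the calculation arrives at a 23.8 kcal/mol reaction energy in electronic energy between the minima at the two ends of the path at ωB97M-V/def2-TZVP//B3LYP-D3(BJ)/def2-SVP in the gas phase. The geometry level on its own offers a 27.6 kcal/mol reaction energy in electronic energy between the minima at the two ends of the path at B3LYP-D3(BJ)/def2-SVP in the gas phase. Once the two products have parted, you have a 27.2 kcal/mol reaction energy in electronic energy between the separate, relaxed molecules of the two sides at ωB97M-V/def2-TZVP//B3LYP-D3(BJ)/def2-SVP in the gas phase. The blind forecast of 10.0 kcal/mol for the reaction energy in electronic energy between the separate, relaxed molecules of the two sides at ωB97M-V/def2-TZVP//B3LYP-D3(BJ)/def2-SVP in the gas phase was 17.2 kcal/mol too low.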